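I start with what touches the metal. `[RhH:3]<-1(<-[CH:2](CN(n2cccc2)c2ccncc2)=[CH2:5]1)(<-[C-]#[O+])(<-[C-:4]#[O+])<-[P](C(C)(C)C)(C(C)(C)C)C(C)(C)C>>[Rh:3](<-[C-:4]#[O+])([C@H:2](CN(n1cccc1)c1ccncc1)[CH3:5])(<-[P](C(C)(C)C)(C(C)(C)C)C(C)(C)C)<-[C-]#[O+]` In the starting complex Rh3 bears tri-tert-butylphosphine and two carbon monoxide ligands. H3 sits on Rh3 as well, and C2-C5 holds on by its side. C2 carries a methylene, and that methylene leads to a nitrogen bearing a pyridine ring and a pyrrole ring, the pyrrole joined through its own nitrogen. What happens here is a hydride shift from rhodium to the end carbon of a bound alkene. By the drawing, C5-H3 forms, and Rh3-H3 and Rh3-C5 break. After the step, I see H3 in a methyl group and C2 held directly on Rh3, with both carbon monoxide ligands and the phosphine still in place. The alkene starts turned across the bond from Rh3 to H3 and must line up on the way. Both energies and geometries were obtained with a neural network potential named OrbMol v2.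

The forecaster had the structures, the kind of step and a remark on the starting form, and no number. It pictured a crowded rhodium hydride and reasoned that the alkene could turn cheaply, as two strongly accepting carbon monoxide ligands shared the metal's electrons and left the alkene only moderately held. It took the hydride as mobile, which made the insertion itself look inexpensive. It placed the main penalty at C2, which stayed on the metal and kept its large substituent beside the very large phosphine, and it let this lift the saddle point somewhat. It judged the exchange of bonds almost balanced, with relief of crowding offsetting the lost coordination and the strained secondary alkyl, and it settled on a slightly downhill step. It pictured a fairly central saddle point, a tight triangle of Rh3, H3 and C5, with Rh3-H3 stretched only modestly and C5-H3 already well formed.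

Now I turn to the calculation. OrbMol v2 was fitted to ωB97M-V/def2-TZVPD, and a small network taught at this level on similar steps corrected its electronic energies. I take the energies first. The zero is the starting minimum, in gas-phase electronic energy. The step takes a climb of 15.7 kcal/mol to the saddle point. The barrier rests on a single initial conformer. The guess for the barrier, 13.0 kcal/mol, was 2.7 kcal/mol too low. The second minimum sits 4.7 kcal/mol below the first. On end minus start the forecaster said -2.0 kcal/mol, which is 2.7 kcal/mol too high. I also note a return barrier of 20.4 kcal/mol.

I follow the moving hydrogen next. Rh3-H3 is 1.55 Å before the step and 1.61 Å at the transition state. On Rh3-H3 in the transition state the forecaster said 1.65 Å, which is 0.04 Å too long. C5-H3 moves from 1.58 Å at the transition state to 1.09 Å after the step. The guess of 1.62 Å for C5-H3 in the transition structure came out 0.04 Å too long. Then I check the atoms around it. Rh3-C5 is 2.24 Å in the transition structure. At the saddle point Rh3-C2 measures 2.11 Å. C2-C5 stands at 1.43 Å at the saddle, against 1.39 Å before the step and 1.53 Å after the step. Rh3-C4 is 1.92 Å before the step, 1.95 Å in the transition state and 1.86 Å after the step. I finish the geometry with the angles. The angle Rh3-H3-C5 is 89° at the saddle. The angle C2-Rh3-H3 measures 74° in the transition state.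

I keep the limits in view. The electronic energies include no zero-point energy, and a hydrogen moves in this step. Forms with the ligands rearranged were not computed. This is a single step of the cycle, from a complex taken as already formed.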